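`C[N+:8](C)([CH2-:2])[CH2:9][CH2:4]C(F)(F)F`

H4-C2, H4-C4 and C9-N8: which of these have to be made and which broken in `C[N+:8](C)([CH2-:2])[CH2:9][CH2:4]C(F)(F)F>>C[N:8](C)[CH3:2].FC(F)(F)[CH:4]=[CH2:9]`?

The step drawn here, read from left to right, is an alpha',beta elimination of a free ammonium ylide over five centres, the ylide carbon taking the beta hydrogen, giving an alkene and a tertiary amine.

Which bond is new and which are gone? H4-C2 forms on the product side. H4-C4 and C9-N8 break. H4 passes from C4 to C2. C4-C9 rises to a double bond.

What is the reactant? `[CH2-:2][N+:8](C)(C)[CH2:9][CH2:4]C(F)(F)F` is one neutral molecule with two formal charges, plus on N8 and minus on C2, and these two atoms are bonded to each other. N8 carries two methyl groups besides C2 and C9. C2 has two hydrogens. C9 is a methylene group between N8 and C4. C4 is a methylene group too: it bears H4, one further hydrogen and the trifluoromethyl group.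

What comes out? `C[N:8](C)[CH3:2]` is the tertiary amine, uncharged, with three methyl groups on N8; C2, with the former H4 as its third hydrogen, is one of them. `[CH2:9]=[CH:4]C(F)(F)F` is the alkene, uncharged as well: C9 is its terminal methylene group, and C4 holds one hydrogen and the trifluoromethyl group.

Each reaction energy is taken between the separate, relaxed molecules of the two sides; the geometries come from B3LYP-D3(BJ)/def2-SVP and stay the same at both levels; the comparison is of electronic energies in the gas phase.

The reaction energy of this step is -38.6 kcal/mol at B3LYP-D3(BJ)/def2-SVP, -40.5 kcal/mol at B3LYP-D3(BJ)/def2-TZVP: a shift of -1.9 kcal/mol.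

For this class (35 counted steps), the median shift is -2.2 kcal/mol, with eight of ten between -3.3 kcal/mol and -1.0 kcal/mol; among those counted, this step lies inside that span.

Given a further step of the class, the class's rule gives that step's reaction energy at B3LYP-D3(BJ)/def2-TZVP as the one at B3LYP-D3(BJ)/def2-SVP less 2.2 kcal/mol, give or take 1.2 kcal/mol, as far as that span reaches from the median; it is the shift's spread that the margin measures: how near either level comes to the true value is another matter; the margin, 1.2 kcal/mol, is more than half of the median's 2.2 kcal/mol: the rule tells which way the reaction energy shifts rather than by how much.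

Worked on this step, -38.6 kcal/mol less 2.2 kcal/mol makes -40.8 kcal/mol; the calculation at B3LYP-D3(BJ)/def2-TZVP has -40.5 kcal/mol; the two values lie 0.3 kcal/mol apart, inside the margin; without the median shift the two values lie 1.9 kcal/mol apart.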